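`O=[C:9]1[C@@H:10]2[C:6](C(F)(F)F)=[CH:2][C@H:3]([O:1]1)[CH:11]=[C:8]2C(F)(F)F`

Notes for later, on this bicycle and its two trifluoromethyl groups. Groups around the reacting atoms, straight from the drawing. C10 is a bridgehead with one hydrogen, bonded to the carbonyl carbon C9, and both of its ring neighbours, C6 and C8, carry a trifluoromethyl group. C3 is the other bridgehead, also with one hydrogen, bonded to the ester oxygen O1, and its ring neighbours C2 and C11 each carry a hydrogen. O1 and C9 make up the ester bridge between the bridgeheads. The reactant has three bridges of two atoms each between its two bridgeheads. The ring made of carbon alone has six members. C6-C2 and C8-C11 are its two double bonds as drawn, each running from a carbon with a trifluoromethyl group to a carbon with a hydrogen.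

Here is the step: `O=[C:9]1[C@@H:10]2[C:6](C(F)(F)F)=[CH:2][C@H:3]([O:1]1)[CH:11]=[C:8]2C(F)(F)F>>O=[C:9]=[O:1].FC(F)(F)[c:6]1[cH:10][c:8](C(F)(F)F)[cH:11][cH:3][cH:2]1`. As drawn, from left to right, this step is a retro-Diels-Alder loss of carbon dioxide from the bicyclic adduct of a 2-pyrone and an alkyne.

Reading the two sides against each other, C10-C9 and C3-O1 are the two bonds that break. C9 and O1 leave with the carbonyl oxygen as `O=C=O`. The ring carbons remain as `FC(F)(F)[c:6]1[cH:2][cH:3][cH:11][c:8](C(F)(F)F)[cH:10]1`, where C6 and C8 keep their trifluoromethyl groups and C10 keeps its hydrogen between them.

Two things are open on this path: where the transition state lies and how high the barrier is. Conventions: barriers are counted from the minimum at the reactant end of the path; unless something else is named they are given in electronic energy, in the gas phase, at B3LYP-D3(BJ)/def2-SVP. Also, bond orders are Wiberg bond orders in the IAO basis.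

Look at the two breaking bonds, C10-C9 and C3-O1: at 2% of the stretch of the path in which the bonds change the electronic energy at B3LYP-D3(BJ)/def2-SVP in the gas phase is 4.7 kcal/mol above the minimum at the reactant end of the path, with C10-C9 at 1.57 Å (bond order 0.86), C3-O1 at 1.58 Å (0.83).

Where does the transition state lie? The transition state lies at 37% of the stretch of the path in which the bonds change.

How high is the barrier? The computed climb comes out as a 16.2 kcal/mol barrier in electronic energy above the minimum at the reactant end of the path at B3LYP-D3(BJ)/def2-SVP in the gas phase. Computed beside it is a 21.6 kcal/mol barrier in electronic energy above the minimum at the reactant end of the path at ωB97M-V/def2-TZVP//B3LYP-D3(BJ)/def2-SVP in the gas phase.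

How far have the bond changes come at the transition state? Judged by how far the bond changes have come at the transition state, 41% on average (under 40% early, over 60% late), the transition state is central; the per cent of the stretch says where it lies on the way, which is another measure. Along the path the bonds change in one stage.

What lengths and bond orders do C10-C9 and C3-O1 have at the next point? at 95% of the stretch of the path in which the bonds change the electronic energy at B3LYP-D3(BJ)/def2-SVP in the gas phase is 20.4 kcal/mol below the minimum at the reactant end of the path, with C10-C9 at 2.35 Å (bond order 0.08), C3-O1 at 2.31 Å (0.03). At 95% of that stretch the path is not yet at its end: the energy there lies 33.7 kcal/mol above the minimum at the product end of the path. For the whole step, the calculation gives a -54.1 kcal/mol reaction energy in electronic energy between the minima at the two ends of the path at B3LYP-D3(BJ)/def2-SVP in the gas phase.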